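`C[C@H:6]([OH:4])[C@@:3](C)(O)[C:2]#N`

Which groups sit on the reacting atoms? C3 bears a methyl group, a hydroxyl group and the cyano group, whose carbon is C2. Its neighbour C6 bears a methyl group, a hydrogen and the hydroxyl group of O4. The reaction as drawn is `C[C@H:6]([OH:4])[C@@:3](C)(O)[C:2]#N>>C[C@@H:6]([C:2]#N)[C:3](C)(O)[OH:4]`. What changes in this step is this: a carbon-carbon bond forms, a carbon-oxygen bond forms, a carbon-carbon bond breaks and a carbon-oxygen bond breaks; the class of this step holds steps that start from one molecule, taken from two public data sets and computed anew, that share one pattern of such changes with it. In the steps of one class the same bonds change and the same ones share an atom; the members have at most 10 non-hydrogen atoms.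

What kind of molecule starts the step? The reactant is an open-chain diol with its two hydroxyl groups on neighbouring carbons, and the cyano group shares C3 with one of them.

Which bonds change, and between which atoms? C3-C2 breaks and C6-C2 forms, which carries the cyano group from C3 to C6. C6-O4 breaks and C3-O4 forms, which carries the hydroxyl group of O4 from C6 to C3. The two groups trade places across neighbouring carbons.

What shape do the reacting atoms take at the saddle point? There C2, C3, O4 and C6 form a ring of four atoms.

What is new in the product? It is an isomer of the reactant in which C6 bears the cyano group and C3 bears two hydroxyl groups, one of them O4. The reactant carries stereo marks at C3 and C6; the product carries one at C6 alone.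

Geometries from B3LYP-D3(BJ)/def2-SVP; on them electronic energies in the gas phase, barriers from the minimum at the reactant end of the path.

The barrier of this step: 85.2 kcal/mol at M06-2X/def2-TZVP; 81.4 kcal/mol at ωB97M-V/def2-TZVP; the move, -3.8 kcal/mol. Among the 95 steps of its class computed alike the median move is -1.0 kcal/mol; between -2.8 kcal/mol and -0.1 kcal/mol lie eight of ten: this step lies under the lower end of that span. Here the allowance outweighs the class's median move, -1.0 kcal/mol; what carries over to a next step computed alike is the barrier at M06-2X/def2-TZVP plus the class's median, with an allowance of 1.8 kcal/mol, as an estimate of the barrier at ωB97M-V/def2-TZVP: eight of ten or more of the counted steps lay inside. Left as it stands, this step's 85.2 kcal/mol at M06-2X/def2-TZVP lies 3.8 kcal/mol from its barrier at ωB97M-V/def2-TZVP; the sum with the median, 84.2 kcal/mol, is 2.8 kcal/mol off, outside the allowance. This step belongs to the 95 steps counted.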